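Where is the ring of atoms in which the bonds change? It lies in this reaction: `C[C@H:5]([N:3]=[C:6]=O)[OH:1]>>C/[CH:5]=[N:3]\[C:6](=O)[OH:1]`. A carbon-oxygen bond forms, a carbon-oxygen bond breaks, a carbon-nitrogen single bond becomes a double bond and a carbon-nitrogen double bond becomes a single bond: this pattern the step shares with the other members of its class, steps that start from one molecule, all from a public data set, all recomputed at one level. The class takes in which changing bonds share an atom and leaves out all else in a structure; in size the members go up to 9 non-hydrogen atoms.

What are you looking at on the left? One molecule, an isocyanate: C6 is the central carbon of the cumulated chain, double-bonded to N3 and to an unlabelled oxygen. N3 is attached by a single bond to C5, and C5 is a stereocentre carrying a methyl group, a hydrogen and the hydroxyl oxygen O1, which bears its own hydrogen. What happens to O1? The C5-O1 bond breaks and the O1-C6 bond forms. N3 is the atom shared by the other two changing bonds: N3-C6 drops to a single bond and C5-N3 rises to a double bond. At the saddle point O1, C5, N3 and C6 make up a ring of four atoms. And what do you have on the right? An imine, with the new double bond C5-N3: C5 now bears the methyl group and a hydrogen, and N3 bears a carboxylic acid group built on C6, in which O1 is the hydroxyl oxygen.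

In this class one molecule passes through the saddle point; its barriers here are measured from the minimum at the reactant end of the path, at B3LYP-D3(BJ)/def2-SVP, gas phase, on that level's own geometries and harmonic frequencies. No vibration is ever at rest; what all of them keep at absolute zero is the zero-point energy, and its change enters the barrier. The electronic barrier of this step, 48.3 kcal/mol, becomes 46.1 kcal/mol with zero-point energy: the correction amounts to -2.2 kcal/mol. 66 steps counted for the class: a median correction of -2.2 kcal/mol, four in five between -2.8 kcal/mol and -1.3 kcal/mol; this step's correction lies inside that range. To estimate a further step of this class, take 2.2 kcal/mol off its electronic barrier and expect to be within 0.9 kcal/mol, as for at least four in five counted steps. For this step the median correction gives 46.1 kcal/mol, the computed barrier 46.1 kcal/mol: a gap of 0.0 kcal/mol, inside the margin.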